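`C[BH-:7](C)[O+:2]=[C:3](C)c1cccc(Cl)c1`

Two methyl groups and the hydrogen H7 sit on the boron atom B7 of the reactant, and O2 completes the set of atoms bonded to B7. On the other side of O2 stands the carbon C3, which carries a methyl group and a phenyl ring with a chlorine meta to the point of attachment. The reaction as drawn is `C[BH-:7](C)[O+:2]=[C:3](C)c1cccc(Cl)c1>>C[B:7](C)[O:2][C@@H:3](C)c1cccc(Cl)c1`. The step drawn here, read from left to right, is a hydride shift from boron to carbon in the Lewis adduct of a borane and a carbonyl compound.

The reactant bears formal charges on two atoms: a negative charge on B7 and a positive charge on O2. B7 has four bonds, to its two methyl carbons, to H7 and to O2. O2 has a single bond to B7 and a double bond to C3. C3 has three neighbours, O2, the methyl carbon and the ring carbon, and bears no hydrogen. H7 stands three bonds from C3 along the chain H7, B7, O2, C3. The H7-C3 bond forms and the B7-H7 bond breaks. C3-O2 drops to a single bond. B7-O2 is drawn as a single bond on both sides. The methyl groups, the phenyl ring and its chlorine keep their bonds as drawn. In the product C3 bears four different groups, the former H7, O2, methyl and the chlorophenyl ring, and is drawn with a defined configuration. B7 now bears three groups, its two methyl groups and O2, and both formal charges are gone.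

Barriers from the reactant at its lowest located minimum, in electronic energy, in the gas phase, on geometries optimised at B3LYP-D3(BJ)/def2-SVP. This step's barrier is 11.5 kcal/mol at M06-2X/def2-TZVP and 11.6 kcal/mol at ωB97M-V/def2-TZVP: it moves by +0.1 kcal/mol. Its class, 151 steps computed alike, has a median of 0.0 kcal/mol for that change, with eight of ten from -0.3 kcal/mol to +0.3 kcal/mol: this step lies inside that span. The class's median move, 0.0 kcal/mol, is small: what counts on a next step of this class computed alike is the allowance: the barrier at M06-2X/def2-TZVP with the median added came within 0.3 kcal/mol of the barrier at ωB97M-V/def2-TZVP in eight of ten or more of these steps. For this step the sum is 11.5 kcal/mol and the barrier at ωB97M-V/def2-TZVP 11.6 kcal/mol: 0.1 kcal/mol apart, within the allowance; without the median added the miss is 0.1 kcal/mol; this step is one of the 151 steps counted.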